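`Br[C:5]#[N+:8][O-:2].COC(=O)[CH:3]=[C:4](C)C>>COC(=O)[C@@H:3]1[C:5](Br)=[N:8][O:2][C:4]1(C)C`

`Br[C:5]#[N+:8][O-:2].C[C:4](C)=[CH:3]c1ccccc1>>C[C:4]1(C)[O:2][N:8]=[C:5](Br)[C@H:3]1c1ccccc1`

One class holds both reactions shown: taken from left to right as drawn, either one is a 1,3-dipolar cycloaddition of a nitrile oxide to an alkene.

Both reactions use the same bromo nitrile oxide, `[O-:2][N+:8]#[C:5]Br`, where the chain runs from bromine through C5 and N8 to O2, with a positive charge on N8 and a negative one on O2. Its partner on the left-hand side is an alkene in each case, with two methyl groups on C4 and a hydrogen on C3: `COC(=O)[CH:3]=[C:4](C)C` in the methoxycarbonyl member, `C[C:4](C)=[CH:3]c1ccccc1` in the phenyl member. The right-hand side is one molecule in each reaction, a five-membered ring of C3, C5, N8, O2 and C4. Two bonds are new there: C5-C3 and O2-C4. Nothing is cut apart. The double bond C3-C4 drops to a single bond, the triple bond C5-N8 is drawn double on the right-hand side, and the charges on N8 and O2 are gone. The one group changed is the one on C3: methoxycarbonyl in the methoxycarbonyl member, phenyl in the phenyl member. It is bonded directly to an atom whose bonds change on both sides: on the left to the alkene carbon C3, on the right to the ring carbon C3, which carries the new bond to C5.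

Gas phase and electronic energy are common to the four reaction energies; one definition serves both members: right-hand side less left-hand side, taken between the separate, relaxed molecules of the two sides; at neither level is a structure relaxed again: reactants and products stand as optimised at B3LYP-D3(BJ)/def2-SVP; two reaction energies within 1.0 kcal/mol of each other are too close to call; otherwise the more negative one is named as the lower.

The methoxycarbonyl member's reaction energy at B3LYP-D3(BJ)/def2-SVP amounts to -48.1 kcal/mol, the phenyl member's to -52.4 kcal/mol, so that the phenyl member lies 4.3 kcal/mol lower.

At B3LYP-D3(BJ)/def2-TZVP, -44.5 kcal/mol is computed as the reaction energy of the methoxycarbonyl member, -48.9 kcal/mol as that of the phenyl member; the two differ by 4.4 kcal/mol, with the phenyl member the lower.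

The difference, the phenyl member's reaction energy less the methoxycarbonyl member's, is itself a reaction energy: that of a formal exchange, the phenyl member's reaction run forwards and the methoxycarbonyl member's run backwards.

Between B3LYP-D3(BJ)/def2-SVP and B3LYP-D3(BJ)/def2-TZVP the shifts in reaction energy are +3.6 kcal/mol for the methoxycarbonyl member, +3.5 kcal/mol for the phenyl member; the difference was -4.3 kcal/mol and becomes -4.4 kcal/mol: a change of 0.1 kcal/mol.

For 935 counted pairs from 1,017 reactions of the class, the median shift of a reaction energy is 4.4 kcal/mol in size, the median change of a difference 0.5 kcal/mol; eight in ten differences change by 0.9 kcal/mol or less; for the 676 pairs that can be ranked at B3LYP-D3(BJ)/def2-SVP, the ranking at B3LYP-D3(BJ)/def2-TZVP is the same in 591, reversed in none and too close to call in 85; this pair is one of the pairs counted for the class.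

Given a further pair from this class, the difference at B3LYP-D3(BJ)/def2-TZVP can be put equal to the one at B3LYP-D3(BJ)/def2-SVP, a rule that is off by 0.9 kcal/mol or less eight times out of ten; the lower member stays the lower in 591 of 676 pairs that can be ranked; for a single reaction energy the median shift is 4.4 kcal/mol: at least twice a difference's 0.5 kcal/mol; what is measured is the change of level, not the error of either level.

In this pair the difference changes by 0.1 kcal/mol, within the rule's 0.9 kcal/mol; at B3LYP-D3(BJ)/def2-SVP as at B3LYP-D3(BJ)/def2-TZVP, the lower reaction energy belongs to the phenyl member.

How often such an estimate holds was counted on some computed cases of the class; for further cases it may hold less often.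

On the same geometries the more reliable ωB97M-V/def2-TZVP gives reaction energies of -56.5 kcal/mol for the methoxycarbonyl member and -60.8 kcal/mol for the phenyl member.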